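`CC(C)C/[CH:6]=[CH:2]/[CH2:8][SiH:9](C)C`

Same in both reactions: a three-carbon chain C8, C2, C6, with a double bond drawn between C2 and C6, and on C8 a silicon, Si9, that carries two methyl groups and one hydrogen. The isobutyl reaction is `CC(C)C/[CH:6]=[CH:2]/[CH2:8][SiH:9](C)C>>CC(C)C[C@H:6]([CH:2]=[CH2:8])[SiH:9](C)C`, and the 4-pyridyl one is `C[SiH:9](C)[CH2:8]/[CH:2]=[CH:6]/c1ccncc1>>C[SiH:9](C)[C@H:6](c1ccncc1)[CH:2]=[CH2:8]`. Reading the drawings: Si9-C6 forms, Si9-C8 breaks, C8-C2 rises to a double bond, C2-C6 drops to a single bond. The silicon ends up at the other end of the chain, with a vinyl group beside it on C6.

The one change is the group on C6: isobutyl, attached through a methylene carbon, in one reaction, and a 4-pyridyl ring, attached through a ring carbon, in the other. C6 gains a bond in this step, the one to Si9. The varied group sits right on that reacting atom.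

Open points for later me: how high is the barrier with each group? How far has Si9-C6 come at each transition state? And Si9-C8, at the opposite end of the chain: how far has that one come? Where does each step end?

Barrier first. Here the level is ωB97M-V/def2-TZVP//B3LYP-D3(BJ)/def2-SVP in the gas phase, energies are told in electronic energy and a barrier is measured from the reactant at its lowest located minimum, save where something else is named. The calculation has it that going from the isobutyl member to the 4-pyridyl member lowers the barrier in electronic energy above the reactant at its lowest located minimum at ωB97M-V/def2-TZVP//B3LYP-D3(BJ)/def2-SVP in the gas phase by 2.4 kcal/mol, from 48.9 kcal/mol to 46.5 kcal/mol.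

Now each transition state, bond by bond. By bond order is meant the Wiberg bond order in the IAO basis, at B3LYP-D3(BJ)/def2-SVP. Up for inspection is Si9-C6, the bond at the carbon carrying the group, along with the mean over the two silicon bonds. The two members are about the same in the mean share of their change in bond order that the two forming and breaking bonds have made and the share of its change in bond order that Si9-C6 has made, all at the transition state. Then Si9-C8, the breaking bond at the opposite end of the chain. The share of its change in bond order that Si9-C8 has made at the transition state of the 4-pyridyl member, 82%, is larger than that at the transition state of the isobutyl member, 75%. Which silicon bond has come further within each member? Si9-C8 is further along than Si9-C6 at the transition state of the isobutyl member, and Si9-C8 is further along than Si9-C6 at the transition state of the 4-pyridyl member.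

How evenly do the two bonds change over the step? The synchronicity at the transition state of the isobutyl member, 0.55, is larger than that at the transition state of the 4-pyridyl member, 0.46. Where on the path does the saddle point stand? The transition state is central in both members.

Now the end of the step, reactant against product. The reaction energy in electronic energy between the reactant and the product, each at its lowest located minimum at ωB97M-V/def2-TZVP//B3LYP-D3(BJ)/def2-SVP in the gas phase for the isobutyl member, 2.6 kcal/mol, and that for the 4-pyridyl member, 3.4 kcal/mol, are about the same.

For the last note, the barriers from the method used for the geometries: the barrier in electronic energy above the reactant at its lowest located minimum at B3LYP-D3(BJ)/def2-SVP in the gas phase for the isobutyl member, 51.3 kcal/mol, is higher than that for the 4-pyridyl member, 46.8 kcal/mol.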